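`O=Cc1cc[c:1]([O:2]/[CH:8]=[N:7]/c2ccccc2)cc1`

A: The ring carbon C1 carries O2, and a formyl group stands para to C1 on that ring. O2 is joined to C8, which bears one hydrogen and a double bond to N7. N7 carries a phenyl ring. The step as drawn: `O=Cc1cc[c:1]([O:2]/[CH:8]=[N:7]/c2ccccc2)cc1>>O=Cc1cc[c:1]([N:7](c2ccccc2)[CH:8]=[O:2])cc1`.

B: Which bonds must change?

A: C1-N7 forms and C1-O2 breaks, so the aryl ring moves from O2 to N7. O2-C8 rises to a double bond and C8-N7 drops to a single bond.

A: The step drawn here, read from left to right, is a Chapman rearrangement.

B: What would one expect from the structures alone?

A: The forecaster pictured the lone pair of N7 attacking C1. The forecaster reasoned that C1-N7 would form first and that C1-O2 would lengthen and break only then. It argued that charge would collect on the ring between these events, so the path should run in two stages. The forecaster expected the para formyl group to help the ring carry that charge. The forecaster judged that disturbing the ring at C1 would be the main cost of the barrier, and it guessed a value from that. The forecaster concluded that the transition state would lie midway along the path.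

B: On what footing do the numbers stand?

A: Energies are given in electronic energy at B3LYP-D3(BJ)/def2-SVP in the gas phase, unless something else is named, and a barrier is counted from the minimum at the reactant end of the path. Also, by bond order is meant the Wiberg bond order in the IAO basis.

B: Then take C1-N7 and C1-O2 on the climb: where do they stand?

A: 23% into the stretch of the path in which the bonds change, the electronic energy at B3LYP-D3(BJ)/def2-SVP in the gas phase stands at 31.8 kcal/mol above the minimum at the reactant end of the path; C1-N7 is 2.05 Å long (bond order 0.18), C1-O2 is 1.48 Å long (0.86).

B: Where does the transition state lie?

A: The transition state comes at 44% of the stretch of the path in which the bonds change. The blind forecast that the transition state would be central holds: judged by how far the bond changes have come, the transition state is central.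

B: Do C1-N7 and C1-O2 change together or one after the other?

A: C1-N7 reaches half of its change at 44% of the stretch of the path in which the bonds change, and C1-O2 reaches half of its change at 49% of that stretch. The blind forecast that C1-N7 would change before C1-O2 along the path stays open: the calculation does not settle it.

B: How high is that saddle point?

A: The calculation finds a barrier in electronic energy above the minimum at the reactant end of the path at B3LYP-D3(BJ)/def2-SVP in the gas phase that comes to 41.6 kcal/mol. Beside it stands a barrier in electronic energy above the minimum at the reactant end of the path at ωB97M-V/def2-TZVP//B3LYP-D3(BJ)/def2-SVP in the gas phase that comes to 41.2 kcal/mol. For the height, the blind forecast of 36.0 kcal/mol for the barrier in electronic energy above the minimum at the reactant end of the path at B3LYP-D3(BJ)/def2-SVP in the gas phase was 5.6 kcal/mol too low.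

B: And how many stages does the path have?

A: The blind forecast that the path would run in two stages does not hold: the path has a single stage.

B: What do C1-N7 and C1-O2 look like beyond the saddle point?

A: On these two bonds, 73% into the stretch of the path in which the bonds change, the electronic energy at B3LYP-D3(BJ)/def2-SVP in the gas phase stands at 19.1 kcal/mol above the minimum at the reactant end of the path; C1-N7 is 1.56 Å long (bond order 0.89), C1-O2 is 2.06 Å long (0.13). The point at 73% of that stretch is not the path's end: its energy stands 36.7 kcal/mol above the minimum at the product end of the path. The step has a reaction energy of -17.6 kcal/mol in electronic energy between the minima at the two ends of the path at B3LYP-D3(BJ)/def2-SVP in the gas phase.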